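`C[C:4](=[CH2:6])[C:3](F)=[CH2:7].C[CH:5]=[O:1]>>C[C:4]1=[C:3](F)[CH2:7][C@H:5](C)[O:1][CH2:6]1`

`C[C:4](=[CH2:6])[C:3](F)=[CH2:7].FC(F)(F)[CH:5]=[O:1]>>C[C:4]1=[C:3](F)[CH2:7][C@H:5](C(F)(F)F)[O:1][CH2:6]1`

Each of the two reactions drawn here, read from left to right, is a hetero-Diels-Alder reaction of a diene with a heterodienophile.

Both reactions share one diene, a chain of four carbons running C7, C3, C4, C6, drawn with double bonds at C7-C3 and C4-C6. Fluorine stands on C3, a methyl group stands on C4, and C6 and C7 are the two methylene ends. The partner in the methyl member is acetaldehyde, and in the trifluoromethyl member it is trifluoroacetaldehyde; in each, C5 is the carbonyl carbon and O1 the carbonyl oxygen. Two bonds form in both reactions: C7-C5 joins one methylene end to the carbonyl carbon, and C6-O1 joins the other methylene end to the carbonyl oxygen. C5-O1 drops to a single bond, C7-C3 drops to a single bond, C4-C6 drops to a single bond, and C3-C4 rises to a double bond. The one group that is changed stands directly on C5, an atom that gains a bond: a methyl group in the methyl member, a trifluoromethyl group in the trifluoromethyl member. Each product is a ring of six atoms, in the order O1, C6, C4, C3, C7, C5, and C5 is drawn there as a stereocentre bearing hydrogen and the changed group.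

At 1.0 kcal/mol or less a gap counts as too close to call; the numbers compared are barriers at B3LYP-D3(BJ)/def2-SVP in the gas phase; either member's barrier starts from the separated molecules; each structure is optimised at B3LYP-D3(BJ)/def2-SVP, and the harmonic frequencies are computed on it at the same level; for the free energies every molecule counts as an ideal gas at 1 atm and 298.15 K; from two separated molecules a barrier in free energy also counts the free motion that is lost when the two move as one at the saddle point, which the electronic energy leaves out. Each member's transition state is the exo one; the endo paths are not compared here. For the methyl member the barrier in electronic energy is 21.7 kcal/mol, for the trifluoromethyl member it is 10.7 kcal/mol; between the two lies a gap of 11.0 kcal/mol, the trifluoromethyl member being the lower. The barriers in free energy are 36.0 kcal/mol for the methyl member and 25.4 kcal/mol for the trifluoromethyl member, a gap of 10.6 kcal/mol with the trifluoromethyl member as the lower. Between electronic energy and free energy the two barriers move by +14.3 kcal/mol (the methyl member) and +14.7 kcal/mol (the trifluoromethyl member): the gap (the trifluoromethyl member's barrier less the methyl member's) goes from -11.0 kcal/mol to -10.6 kcal/mol and so moves by 0.4 kcal/mol. For the 509 pairs counted in this class, which 516 reactions make up, the same change of the kind of energy moves a barrier by 15.2 kcal/mol in the median and a pair's gap by 0.4 kcal/mol, sizes without sign; eight of ten gaps move by 0.7 kcal/mol or less; 357 of the pairs have a gap that is called in electronic energy: in free energy the order is kept in 325 of these, turned round in none and too close to call in 32; this pair is among those counted. If a further pair of this class is in question, the estimate of the gap in free energy is the gap in electronic energy, to within 0.7 kcal/mol in eight cases of ten; against a gap's 0.4 kcal/mol, a barrier's own median move is 15.2 kcal/mol: twice as much or more; these numbers leave aside how near the harmonic treatment comes to the truth. This pair's gap moves by 0.4 kcal/mol, within the allowance of 0.7 kcal/mol; and the order stands: the lower barrier is the trifluoromethyl member's in electronic energy and in free energy.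

How often such an estimate holds was counted on some computed cases of the class; for further cases it may hold less often.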